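Student: How does the six-membered lactone `O=C1OCC(O)=CC1O` get to the four-membered lactone `O=C1OCC1(O)/C=C/O`, and where along the way is the top of the climb?

Tutor: Start with the drawing, `O=[C:4]1OC[C:6](O)=[CH:5][CH:9]1O>>O=[C:4]1OC[C:6]1(O)/[CH:5]=[CH:9]/O`. C4 is the carbonyl carbon of the lactone, bonded to the ring oxygen and to C9. C9 carries a hydroxyl group and a hydrogen. C5 sits between C9 and C6 and carries a hydrogen. C6 carries a hydroxyl group of its own and is joined to the methylene group that leads back to the ring oxygen. In the product C4 is attached to C6, and C5 and C9 hang outside the ring as a side chain ending in the hydroxyl group. Read bond by bond: C4-C6 forms, C9-C4 breaks, C9-C5 rises to a double bond, and C6-C5 drops to a single bond. The acyl carbon moves from one end of a three-carbon unit to the other, and the reacting atoms C4, C9, C5 and C6 make up a ring of four atoms.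

What would one say from the structures alone? A forecaster mistook C6 for the nucleophilic end of the enol, which is in fact C5, and so reasoned that C6 should attack the carbonyl carbon, with the carbonyl oxygen expected to take up negative charge. On that premise, it reasoned that the hydroxyl group on C9 would assist the cleavage only once the enol had committed to C4. The forecaster pictured the path passing through a bicyclic tetrahedral arrangement, so it expected two stages around one saddle point, with the forming bond changing before the breaking one. The forecaster argued that a small lactone in place of a six-membered one should cost energy, and that charge separation would go unaided without a solvent. The saddle point was therefore expected to lie late, near the contracted product, and the barrier was expected to be high.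

Now walk the path. Two conventions before any number: bond orders are Wiberg bond orders in the IAO basis, and barriers are counted from the minimum at the reactant end of the path; unless something else is named they are given in electronic energy, in the gas phase, at B3LYP-D3(BJ)/def2-SVP.

Look at the two distances from C4, one to C9 and one to C6, at the top of the climb. There, 36% into the stretch of the path in which the bonds change, the electronic energy at B3LYP-D3(BJ)/def2-SVP in the gas phase stands at 69.1 kcal/mol above the minimum at the reactant end of the path; C4-C6 is 2.36 Å long (bond order 0.28), C9-C4 is 2.31 Å long (0.29). The top itself amounts to a barrier of 69.1 kcal/mol in electronic energy above the minimum at the reactant end of the path at B3LYP-D3(BJ)/def2-SVP in the gas phase. A single-point energy on the same geometry yields a barrier of 74.4 kcal/mol in electronic energy above the minimum at the reactant end of the path at ωB97M-V/def2-TZVP//B3LYP-D3(BJ)/def2-SVP in the gas phase. On the height, the blind forecast of 40.0 kcal/mol for the barrier in electronic energy above the minimum at the reactant end of the path at B3LYP-D3(BJ)/def2-SVP in the gas phase lies 29.1 kcal/mol under the calculated value.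

Where does this point stand among the bond changes? The blind forecast that the transition state would be late does not hold: judged by how far the bond changes have come, the transition state is central.

Next, keep your eye on the same two distances at the product end of the stretch. There the four-membered ring has its shape: 99% into the stretch of the path in which the bonds change, the electronic energy at B3LYP-D3(BJ)/def2-SVP in the gas phase stands at 29.8 kcal/mol above the minimum at the reactant end of the path; C4-C6 is 1.70 Å long (bond order 0.80), C9-C4 is 2.69 Å long (0.01).

Regarding the number of stages, the blind forecast that the path would run in two stages does not hold: the path runs in one stage.

That leaves the sequence of the two bonds at C4: the forecast that C4-C6 would change before C9-C4 along the path is one that the numbers lean against: they put the breaking of C9-C4 ahead, though not by enough on every measure for a firm call.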